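For the step `F/[CH:4]=[CH:9]/CCC/[CH:7]=[C:1](\Cl)[CH:3]=[CH2:5]>>F[C@@H:4]1[CH2:5][CH:3]=[C:1](Cl)[C@H:7]2CCC[C@H:9]21`, how high is the barrier at each level of theory on one set of optimised structures, and what is the shift at each level against the level of those structures?

Two bonds have to be made, C5-C4 and C7-C9, and nothing has to be broken outright. C5-C3 drops to a single bond, C1-C7 drops to a single bond and C4-C9 drops to a single bond, while C3-C1 rises to a double bond. The fluorine stands on C4 and the chlorine on C1, and a chain of three methylene groups joins C7 to C9, so the product carries a six-membered ring fused to a five-membered ring. As drawn, from left to right, this step is an intramolecular Diels-Alder reaction.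

The saddle point and the minima on both sides were optimised at B3LYP-D3(BJ)/def2-SVP in gas phase, and each further level is a single point on those structures. At the saddle point the ring fusion is cis. How high is the barrier at the level of the optimisation, and what energy does the whole step release? What does each single point give, and how large is each shift?

Unless the sentence names something else, read every energy as electronic energy at B3LYP-D3(BJ)/def2-SVP in the gas phase and every barrier as measured from the reactant at its lowest located minimum. The calculation starts from a 26.4 kcal/mol barrier in electronic energy above the reactant at its lowest located minimum at B3LYP-D3(BJ)/def2-SVP in the gas phase. For the whole step it has a -36.5 kcal/mol reaction energy in electronic energy between the reactant and the product, each at its lowest located minimum at B3LYP-D3(BJ)/def2-SVP in the gas phase.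

What does the single point at B3LYP/6-31G(d) give? The step has a 31.0 kcal/mol barrier in electronic energy above the reactant at its lowest located minimum at B3LYP/6-31G(d)//B3LYP-D3(BJ)/def2-SVP in the gas phase. Its overall balance is a -35.5 kcal/mol reaction energy in electronic energy between the reactant and the product, each at its lowest located minimum at B3LYP/6-31G(d)//B3LYP-D3(BJ)/def2-SVP in the gas phase. Going from B3LYP-D3(BJ)/def2-SVP to B3LYP/6-31G(d)//B3LYP-D3(BJ)/def2-SVP, in electronic energy in the gas phase, raises the barrier, counted from the reactant at its lowest located minimum, by 4.6 kcal/mol.

Two further levels share one functional and differ in basis set. The saddle point here carries a 31.3 kcal/mol barrier in electronic energy above the reactant at its lowest located minimum at ωB97X-D/6-311+G(d,p)//B3LYP-D3(BJ)/def2-SVP in the gas phase. The step as a whole comes to a -42.0 kcal/mol reaction energy in electronic energy between the reactant and the product, each at its lowest located minimum at ωB97X-D/6-311+G(d,p)//B3LYP-D3(BJ)/def2-SVP in the gas phase. Going from B3LYP-D3(BJ)/def2-SVP to ωB97X-D/6-311+G(d,p)//B3LYP-D3(BJ)/def2-SVP, in electronic energy in the gas phase, raises the barrier, counted from the reactant at its lowest located minimum, by 4.9 kcal/mol.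

With the other basis set, the calculation arrives at a 32.4 kcal/mol barrier in electronic energy above the reactant at its lowest located minimum at ωB97X-D/def2-TZVP//B3LYP-D3(BJ)/def2-SVP in the gas phase. Beside it stands a -40.5 kcal/mol reaction energy in electronic energy between the reactant and the product, each at its lowest located minimum at ωB97X-D/def2-TZVP//B3LYP-D3(BJ)/def2-SVP in the gas phase. Going from B3LYP-D3(BJ)/def2-SVP to ωB97X-D/def2-TZVP//B3LYP-D3(BJ)/def2-SVP, in electronic energy in the gas phase, raises the barrier, counted from the reactant at its lowest located minimum, by 6.0 kcal/mol.

One level remains, with a functional of its own. The saddle point there has a 30.5 kcal/mol barrier in electronic energy above the reactant at its lowest located minimum at ωB97M-V/def2-TZVP//B3LYP-D3(BJ)/def2-SVP in the gas phase. The overall balance of the step is a -41.4 kcal/mol reaction energy in electronic energy between the reactant and the product, each at its lowest located minimum at ωB97M-V/def2-TZVP//B3LYP-D3(BJ)/def2-SVP in the gas phase. Going from B3LYP-D3(BJ)/def2-SVP to ωB97M-V/def2-TZVP//B3LYP-D3(BJ)/def2-SVP, in electronic energy in the gas phase, raises the barrier, counted from the reactant at its lowest located minimum, by 4.1 kcal/mol.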